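In `CC(=O)[N-:6]/[N+:2](C)=[N:7]/C.CO[C:8](C)=[CH2:3]>>CO[C@:8]1(C)[N:6](C(C)=O)[N:2](C)[N:7](C)[CH2:3]1` the bonds to make are N7-C3 and N6-C8; nothing breaks outright, and N7-N2 and C3-C8 each drop to a single bond. As drawn, from left to right, this step is a 1,3-dipolar cycloaddition of an azimine to an alkene.

Start with the azimine `C/[N:7]=[N+:2](\C)[N-:6]C(C)=O`. It is an open chain of three nitrogens: N6, N2 and N7. N2 is the middle atom; it carries a methyl group and the formal positive charge, and it is double-bonded to N7. N7 is one end of the chain and has a methyl group of its own. N6 is the other end, singly bonded to N2, and it carries the formal negative charge and an acetyl group. The two formal charges cancel, so the molecule is neutral overall. The alkene `[CH2:3]=[C:8](C)OC` has its double bond between C3 and C8. C8 holds a methoxy group and a methyl group, and C3 is the methylene end, with two hydrogens.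

Now the pairing of the ends. N7, the methyl-bearing end of the chain, bonds to C3, the methylene end of the alkene. N6, the acetyl-bearing end, bonds to C8, the carbon with the methoxy and methyl groups. The shape of the transition state is exo. Endo and exo go by the alkene's methyl group here, and not by its ether group.

The product `CO[C@@:8]1(C)[CH2:3][N:7](C)[N:2](C)[N:6]1C(C)=O` has a new five-membered ring of three nitrogens and two carbons, and it has no formal charges. C3 now bears N7, and C8 is a stereocentre that bears N6, C3, the methoxy group and the methyl group.

Gas phase, electronic energies, barriers from the separated molecules; the geometries come from B3LYP-D3(BJ)/def2-SVP. Between B3LYP/def2-SVP and B3LYP-D3(BJ)/def2-SVP this step's barrier moves by -10.8 kcal/mol: from 19.5 kcal/mol to 8.7 kcal/mol. Over 154 steps of the class, computed alike, that change has a median of -10.3 kcal/mol; its middle eight tenths run from -11.6 kcal/mol to -8.5 kcal/mol: this step lies inside that span. For a next step of this class computed alike: add the class's median to the barrier at B3LYP/def2-SVP and allow for 1.8 kcal/mol: so near the sum came to the barrier at B3LYP-D3(BJ)/def2-SVP in eight of ten or more of these steps. This step's own sum, 9.2 kcal/mol, misses its barrier at B3LYP-D3(BJ)/def2-SVP by 0.5 kcal/mol: within the allowance. With the geometries unchanged, a better level, ωB97M-V/def2-TZVP, gives this step a barrier of 17.3 kcal/mol.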